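`[Rh+2:4]<-1<-2<-3<-4([O:5]C(C(C)(C)C)=[O:2])(<-[c]5(C)[c]4(C)[c-]1(C)[c]2(C)[c]53C)<-[n:6]1c(-c2cccc[cH:3]2)[nH]c(cc1-c1c[nH]c2c1cccn2)=O`

Both sides of the step keep the methyl-bearing carbon ring on Rh4, the hold of Rh4 on N6 and the hold of Rh4 on O5, and the azaindole group stays on the pyrimidone ring beside N6. The step is drawn here: `[Rh+2:4]<-1<-2<-3<-4([O:5]C(C(C)(C)C)=[O:2])(<-[c]5(C)[c]4(C)[c-]1(C)[c]2(C)[c]53C)<-[n:6]1c(-c2cccc[cH:3]2)[nH]c(cc1-c1c[nH]c2c1cccn2)=O>>[Rh+2:4]<-1<-2<-3<-4<-5([c:3]6c(-c7[nH]c(=O)cc(-c8c9c([nH]c8)nccc9)[n:6]57)cccc6)(<-[O:5]=C(C(C)(C)C)[OH:2])<-[c-]5([c]4(C)[c]3(C)[c]2(C)[c]15C)C`. In the starting complex Rh4 bears pentamethylcyclopentadienyl and pivalate. The neural network potential OrbMol v2 gave the geometries and energies. The pivalate sits on Rh4 through O5 alone, with O2 free, and the phenyl ring on the other carbon beside N6 carries C3-H3 at its ortho position. The system is a singly charged cation, taken without a counterion. In the drawing Rh4-C3 and H3-O2 form while C3-H3 breaks. What happens here is a carbon-hydrogen cleavage at rhodium in which a bound carboxylate takes the hydrogen. Opening the carboxylate chelate comes before this step and is not in the barrier.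

A blind forecast came first; the forecaster saw the structures, the kind of step and a remark on the starting form, and no number. It took the electron-poor cationic rhodium centre and the free, basic O2 placed near H3 to mean a concerted transfer, with the metal accepting electron density from C3-H3 while O2 removed the proton. With nothing around the cation to stabilise it, the forecaster judged that the carboxylate would stay firmly attached to the metal, and that the aryl ring had to turn into line with the pyrimidone ring to form the metallacycle. The azaindole group beside N6 seemed to push against the ring ligand and the pivalate, upsetting the start but also the tight saddle point, and the forecaster let these effects largely cancel, which gave a moderate barrier. At the saddle point it placed the proton roughly midway, a little nearer carbon, with the bond from Rh4 to C3 already almost formed. For the end it weighed a strong metal-aryl bond against the loss of a good anionic oxygen donor, a neutral acid held less well through O5 and some strain in the metallacycle, and settled on a step slightly uphill.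

The calculation follows the path point by point, and the answer begins with the carbon meeting the metal. Rh4-C3 moves from 2.93 Å through 2.24 Å at the transition state to 2.02 Å. On Rh4-C3 at the saddle point the forecaster gave 2.21 Å, which is 0.03 Å too short. The hydrogen then passes from carbon to oxygen. C3-H3 passes from 1.09 Å in the first minimum to 1.30 Å in the transition state. The forecast of 1.33 Å for C3-H3 at the saddle turned out 0.03 Å too long. H3-O2 is 1.34 Å in the transition structure and 0.98 Å in the second minimum. At the transition state the angle C3-H3-O2 comes to 167°. The pivalate remains attached through O5 along the whole path. Rh4-O5 runs from 2.01 Å in the first minimum to 2.09 Å at the transition state and to 2.16 Å in the second minimum. The new ring runs through Rh4, N6 and C3. The angle O5-Rh4-C3 is 97° in the transition state. The angle N6-Rh4-C3 runs from 76° in the transition state to 78° in the second minimum.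

OrbMol v2 imitates ωB97M-V/def2-TZVPD; a small network trained at that level on similar steps corrected its electronic energies. The energies complete the answer, first the climb and then the overall balance. Energies are gas-phase electronic energy, measured from the starting form. The computation gives a 5.9 kcal/mol barrier. The barrier is that of one starting conformer. On the barrier the forecaster gave 16.0 kcal/mol, which is 10.1 kcal/mol too high. Counted from the start, the final form is 13.1 kcal/mol lower. On the end minus the start the forecaster named 2.0 kcal/mol, which is 15.1 kcal/mol too high. Zero-point energy is missing from the electronic energies, while a hydrogen moves in this step.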